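Two new bonds have to be made when `Cl[C:1]#[N+:5][N-:6]c1ccccc1` meets `C[C:2](CO)=[CH2:4]`, and the drawn structures alone leave open which two. The chlorine-bearing C1 and the phenyl-bearing N6 are the ends of the chain C1, N5, N6. On the other molecule, C2 carries the methyl and the hydroxymethyl group, while C4 is the methylene end of the double bond. What must be known at the outset is simply which end meets which. One pairing is C1-C2 with N6-C4, drawn in `Cl[C:1]#[N+:5][N-:6]c1ccccc1.C[C:2](CO)=[CH2:4]>>C[C@@:2]1(CO)[C:1](Cl)=[N:5][N:6](c2ccccc2)[CH2:4]1`; it leads to `C[C@:2]1(CO)[CH2:4][N:6](c2ccccc2)[N:5]=[C:1]1Cl` and goes by the name substituted carbon at carbon. The other pairing is C1-C4 with N6-C2, drawn in `Cl[C:1]#[N+:5][N-:6]c1ccccc1.C[C:2](CO)=[CH2:4]>>C[C@:2]1(CO)[N:6](c2ccccc2)[N:5]=[C:1](Cl)[CH2:4]1`; it leads to `C[C@@:2]1(CO)[CH2:4][C:1](Cl)=[N:5][N:6]1c1ccccc1` and goes by the name substituted carbon at nitrogen. Each product holds a ring of five atoms, made up of the same atoms in a different order. In each, C2-C4 drops to a single bond, and C1-N5, drawn triple in the reactant, is drawn double in the product.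

The drawings stop there, and three things remain open. How far have the new bonds come when each path reaches its transition state? How high is each barrier? And what, if anything, sets the two transition states apart?

Progress along a bond needs a yardstick, and in this calculation the bond orders are of Wiberg's kind, in the IAO basis, at B3LYP-D3(BJ)/def2-SVP. At each transition state the reacting atoms form a ring of five atoms. Start with the pairing that joins C1 to C2. C1-C2 has made 19% of its change in bond order at the transition state of the substituted carbon at carbon path, and N6-C4 has made 18% of its change in bond order. Now the pairing that joins C1 to C4. C1-C4 has made 20% of its change in bond order at the transition state of the substituted carbon at nitrogen path, and N6-C2 has made 10% of its change in bond order.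

These shares describe bonds, and the next question concerns energy. The convention comes in here: what follows is electronic energy at ωB97M-V/def2-TZVP on geometries from B3LYP-D3(BJ)/def2-SVP in the gas phase, with each barrier counted from the separated molecules, wherever nothing else is named. What, then, are the two barriers, and how far apart do they lie? Going from the substituted carbon at carbon path to the substituted carbon at nitrogen path lowers the barrier in electronic energy above the separated molecules at ωB97M-V/def2-TZVP//B3LYP-D3(BJ)/def2-SVP in the gas phase by 4.7 kcal/mol, from 4.6 kcal/mol to -0.1 kcal/mol. Which of the two paths does that gap pick out? The substituted carbon at nitrogen path is favoured over the substituted carbon at carbon path, of the paths computed.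

A gap of this kind invites a search for its source, and the sceptic takes the candidates one at a time. Where on the path do the saddle points stand? The transition state is early in both paths. Does one transition state carry its forming bonds further than the other? The mean share of their change in bond order that the two forming bonds have made at the transition state of the substituted carbon at carbon path, 18%, and that at the transition state of the substituted carbon at nitrogen path, 15%, are about the same. Do the two forming bonds of a path move evenly? The synchronicity at the transition state of the substituted carbon at nitrogen path, 0.68, is smaller than that at the transition state of the substituted carbon at carbon path, 0.95. What of the products, counted from the separate molecules? The reaction energy in electronic energy between the separate, relaxed molecules of the two sides at ωB97M-V/def2-TZVP//B3LYP-D3(BJ)/def2-SVP in the gas phase on the substituted carbon at nitrogen path, -79.1 kcal/mol, is lower than that on the substituted carbon at carbon path, -77.6 kcal/mol. Last, does the order of the two barriers hang on the energy method? The geometry's own level supplies another pair to set beside them: the barrier in electronic energy above the separated molecules at B3LYP-D3(BJ)/def2-SVP in the gas phase on the substituted carbon at carbon path, -0.5 kcal/mol, is higher than that on the substituted carbon at nitrogen path, -7.4 kcal/mol.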